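`O=[S@@:9]1[CH2:7][CH:1]=[CH:4][CH2:5][O:6]1>>O=[S:9]=[O:6].[CH2:7]=[CH:1][CH:4]=[CH2:5]`

`O=[S@@:9]1[CH2:7][C:1](c2ncco2)=[CH:4][CH2:5][O:6]1>>O=[S:9]=[O:6].c1coc([C:1](=[CH2:7])[CH:4]=[CH2:5])n1`

Taken from left to right as drawn, the one reaction is a retro-hetero-Diels-Alder loss of sulfur dioxide from a sultine to a diene and so is the other.

The hydrogen member and the oxazol-2-yl member share one frame on the left-hand side: a six-membered ring of S9, C7, C1, C4, C5 and O6, with a double bond between C1 and C4 and a further oxygen doubly bonded to S9 outside the ring. The right-hand side of each reaction holds two separate molecules: sulfur dioxide, built from S9, O6 and that further oxygen, and an open-chain diene with the carbon chain C7, C1, C4, C5. The ring is opened at two places: C7-S9 breaks and C5-O6 breaks. Three double bonds stand on the right-hand side that are absent on the left-hand side: C7-C1 rises to a double bond, C4-C5 rises to a double bond and O6-S9 rises to a double bond. C1-C4 drops to a single bond. The one changed group stands on C1: a hydrogen in the hydrogen member, an oxazol-2-yl group in the oxazol-2-yl member. It occupies that position on both sides, in the sultine and in the diene. C1 is thus itself an atom whose bonds change, and it is the direct neighbour of C7, the carbon that parts from S9.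

In the solvent model no structure is relaxed again: reactants and products stand as optimised in the gas phase; a difference of 1.0 kcal/mol or less is too close to call; above that, the lower reaction energy is the more negative or less positive one; for both members the reaction energy is taken between the separate, relaxed molecules of the two sides, right-hand side less left-hand side; the level B3LYP-D3(BJ)/def2-SVP and electronic energy are common to the four reaction energies.

In the gas phase the hydrogen member shows a reaction energy of 14.4 kcal/mol, the oxazol-2-yl member one of 18.1 kcal/mol: a difference of 3.7 kcal/mol, and the hydrogen member lies lower.

The reaction energies in a conductor-like polarizable continuum model of acetonitrile are 15.5 kcal/mol (the hydrogen member) and 19.0 kcal/mol (the oxazol-2-yl member): a difference of 3.5 kcal/mol, and the hydrogen member lies lower.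

The difference, the oxazol-2-yl member's reaction energy less the hydrogen member's, is what a formal exchange would cost or give: the oxazol-2-yl member's reaction forwards together with the hydrogen member's backwards.

Between the gas phase and the conductor-like model of acetonitrile the shifts in reaction energy are +1.1 kcal/mol for the hydrogen member, +0.9 kcal/mol for the oxazol-2-yl member: the difference goes from +3.7 kcal/mol to +3.5 kcal/mol, a change of 0.2 kcal/mol.

In this class, where 240 pairs of 221 reactions are counted, this change of medium shifts a reaction energy by 0.6 kcal/mol and the difference within a pair by 0.3 kcal/mol, median sizes; in eight pairs out of ten the difference changes by at most 0.7 kcal/mol; for the 132 pairs that can be ranked in the gas phase, the ranking in the conductor-like model of acetonitrile is the same in 120, reversed in none and too close to call in 12; that count includes this pair.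

On a further pair from this class, estimate the difference in the conductor-like model of acetonitrile by the one in the gas phase; eight times out of ten the two lie within 0.7 kcal/mol; in 120 of the 132 ranked pairs the lower member stays the same; single reaction energies are shifted at least twice as much, 0.6 kcal/mol against 0.3 kcal/mol in the median; agreement between the two settings is counted; the accuracy of the continuum model is a separate matter.

Held against that rule, this pair's difference changes by 0.2 kcal/mol, within the rule's 0.7 kcal/mol; and the hydrogen member keeps the lower reaction energy from the gas phase to the conductor-like model of acetonitrile.

How often such an estimate holds was counted on some computed cases of the class; for further cases it may hold less often.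

A basis as small as def2-SVP describes oxidised sulfur poorly. With the geometries unchanged, a better level, ωB97M-V/def2-TZVP, gives gas-phase reaction energies of +8.8 kcal/mol for the hydrogen member and +12.4 kcal/mol for the oxazol-2-yl member.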